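Faced with `c1c(cc2c(cccc2-c2[nH]c(S(C)(=O)=O)nn2)[n:3]1)Br.C[CH2:1][Br:6]>>c12cc(c[n+:3](c2cccc1-c1nnc([nH]1)S(=O)(C)=O)[CH2:1]C)Br.[Br-:6]`, the forecaster thought first of two neutral partners that would have to become a separated cation and anion. The step is a halide displacement at carbon by the ring nitrogen of a pyridine-type heteroarene. The forecaster pictured the lone pair of N3 attacking C1 from the back. That growing charge should cost a great deal of energy. The forecaster judged N3 a fairly weak nucleophile. The bromine on the ring should pull electron density away from it, and the triazole with its methylsulfonyl group should withdraw more from a distant position. Those same groups might help a little by spreading the positive charge over a large cation. The methyl group on C1 should add a further penalty. The acidic triazole hydrogen should be too far from the departing bromide to assist it much. The partners might also hold contacts at the start that are lost at the transition state. The forecaster concluded that the barrier should be raised by the weak nucleophile and the ethyl group. The forecaster reasoned that charge separation must develop substantially before the energy turns over. The C1-Br6 bond should therefore be well stretched at the saddle point, and the N3-C1 bond should be fairly short there.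

The source of both geometries and energies is the neural network potential OrbMol v2. Barriers start from the complex of the two partners, as gas-phase electronic energy, unless said otherwise. For this pair the computation finds a 34.8 kcal/mol barrier. The blind forecast of 31.0 kcal/mol for the barrier ended up 3.8 kcal/mol too low. The path started from a single initial conformer.

Now the shape of the structure at the top of that barrier. The computed geometry shows N3-C1-Br6 at 164° at the saddle point. The distance between the ring nitrogen and the ethyl carbon comes next. Here the computed structure has N3-C1 measuring 1.90 Å at the saddle, and the guess of 2.00 Å for N3-C1 ended up 0.10 Å too long. The product has N3-C1 measuring 1.49 Å at the path's end.

GFN2-xTB yielded the Wiberg bond orders and the charges. On that footing the structure carries a bond order of 0.46 for N3-C1 at the saddle point and a bond order of 0.40 for C1-Br6. In terms of charge, the substrate has given up charge at the saddle point, and the bromoethane has taken up charge at the transition state.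

The remaining question is the bromine side. The reactant shows a C1-Br6 separation of 1.95 Å at the reactant end. Beside that stands C1-Br6 measuring 2.57 Å at the saddle, and the guess of 2.50 Å for C1-Br6 came out 0.07 Å too short. The potential aims to copy ωB97M-V in def2-TZVPD.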